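`[CH:5]#[N+:8][NH-:7].c1cncc([C:9]#[CH:2])c1`

The ring of atoms in which the bonds change, five of them at the saddle point, is C5, N8, N7, C2 and C9 in the reaction as drawn: `[CH:5]#[N+:8][NH-:7].c1cncc([C:9]#[CH:2])c1>>c1cncc(-[c:9]2[cH:5][n:8][nH:7][cH:2]2)c1`. As drawn, from left to right, this step is a 1,3-dipolar cycloaddition of a nitrile imine to an alkyne. One molecule, `[CH:5]#[N+:8][NH-:7]`, is a chain of three heavy atoms. C5 is a carbon with one hydrogen, joined by a triple bond to N8, which carries the formal positive charge. N8 is joined by a single bond to N7, which carries one hydrogen and the formal negative charge. These two hydrogens are the only substituents on the chain. The other molecule, `[CH:2]#[C:9]c1cccnc1`, is a terminal alkyne on a pyridine ring. C9 is the alkyne carbon attached to that ring, and C2 is the alkyne carbon at the open end, with one hydrogen; a triple bond joins them. The ring carbon holding C9 is separated from the ring nitrogen by one other carbon. Two bonds form between the molecules. C5-C9 is a new carbon-carbon bond, joining the carbon end of the chain to the alkyne carbon that bears the pyridine ring. N7-C2 is a new nitrogen-carbon bond, joining the nitrogen end of the chain to the alkyne carbon that bears hydrogen. The triple bonds C5-N8 and C9-C2 each lose bond order. Every hydrogen stays on the atom that held it, and no atom leaves. The neutral product, `c1cncc(-[c:9]2[cH:5][n:8][nH:7][cH:2]2)c1`, holds a new five-membered pyrazole ring, with the pyridine ring on C9 and one hydrogen on each of C5, C2 and N7. Counted from the separated molecules; in this class two molecules meet at the saddle point; all at B3LYP-D3(BJ)/def2-SVP in the gas phase, the geometries and harmonic frequencies too. Vibrations keep half a quantum each even at absolute zero: the zero-point energy; its change on the way to the saddle point goes into the barrier. The barrier goes from 6.8 kcal/mol in electronic energy to 7.8 kcal/mol with zero-point energy: by +1.0 kcal/mol. Four in five of 108 counted reactions of the class show a correction from +0.5 kcal/mol to +1.1 kcal/mol, median +0.8 kcal/mol. Adding 0.8 kcal/mol to the electronic barrier of each of these reactions gave the one with zero-point energy to within 0.3 kcal/mol in at least four cases in five: the margin to keep. This reaction's own sum, 7.6 kcal/mol, misses the computed 7.8 kcal/mol by 0.2 kcal/mol: inside the margin.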